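What the forecaster could see: the structures, the bonds that change, the level and the medium. What it could not see: any number from the calculation.

Partner A is `C[CH:7]1OC(=O)[C:4]1=O`, which bears C4 and C7, and partner B is `O=[C:6]=[O:5]`, which bears O5 and C6. Partner A is a four-membered ring. C7 carries the methyl group and the ring oxygen, C4 is the ketone carbon, and the remaining ring carbon belongs to the ester group and sits next to C4. The product is a six-membered ring with three carbonyl groups. Reading the drawings: C7-C4 breaks, C7-C6 forms, C4-O5 forms, and C6-O5 drops to a single bond. That places both O5 and C6 inside the new ring. The reacting atoms C7, C4, O5 and C6 form a ring of four atoms at the transition state.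

The forecaster pictured one concerted motion that inserts partner B into C7-C4. It reasoned that the simplest orbital picture would forbid this kind of cycloaddition, and it expected the barrier to pay for that. Partner B would have to bend away from its linear shape, which should add to the cost. The forecaster argued that opening the small ring would pay some of the bill back. It reasoned that C7-C4 would have to give way as a full sigma bond, and it expected that bond to be considerably stretched at the transition state. C7-C6 should still be long there, the forecaster thought. The forecaster concluded with one figure for the barrier above the separated molecules. It reasoned that breaking and making should be comparably advanced, so the transition state should lie midway along the path.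

Now the calculation. The level is ωB97M-V/def2-TZVP//B3LYP-D3(BJ)/def2-SVP in the gas phase and the energies are given in electronic energy, unless something else is named; a barrier is counted from the separated molecules. On the geometries optimised at B3LYP-D3(BJ)/def2-SVP, the saddle point's and those of the minima on both sides, the barrier in electronic energy above the separated molecules in the gas phase comes to 57.7 kcal/mol at B3LYP-D3(BJ)/def2-SVP, 63.7 kcal/mol at M06-2X/def2-TZVP and 63.5 kcal/mol at ωB97M-V/def2-TZVP. The blind forecast of 47.0 kcal/mol for the barrier in electronic energy above the separated molecules at ωB97M-V/def2-TZVP//B3LYP-D3(BJ)/def2-SVP in the gas phase came out 16.5 kcal/mol too low.

Next the geometry. The saddle point carries a single imaginary frequency of 544i cm-1. In partner A, the ring bond that breaks starts out as C7-C4 at 1.54 Å at the reactant end of the path. The optimised saddle point has C7-C4 at 2.17 Å at the transition state. The forecast of 2.05 Å for C7-C4 came out 0.12 Å too short, which counts as a hit.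

Now the new carbon-carbon bond. The product has C7-C6 at 1.52 Å at the product end of the path. At the saddle point the calculation has C7-C6 at 1.97 Å at the transition state. The forecast of 2.10 Å for C7-C6 came out 0.13 Å too long, which counts as a hit. The new carbon-oxygen bond stands at C4-O5 at 2.07 Å, against C4-O5 at 1.38 Å at the product end of the path.

What does deforming the partners cost? The electronic distortion energy of partner A at B3LYP-D3(BJ)/def2-SVP in the gas phase, 45.1 kcal/mol, is larger than that of partner B, 24.3 kcal/mol. Against that bill stands an electronic interaction energy of -11.7 kcal/mol between the two distorted partners at the transition state at B3LYP-D3(BJ)/def2-SVP in the gas phase. For the frontier orbitals, the gap from the HOMO of partner B to the LUMO of partner A at B3LYP-D3(BJ)/def2-SVP, 7.4 eV, is smaller than the gap from the HOMO of partner A to the LUMO of partner B at B3LYP-D3(BJ)/def2-SVP, 8.4 eV.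

For charges and bonds from here on, the bond orders are of Wiberg's kind, in the IAO basis and the charges are IAO charges, at B3LYP-D3(BJ)/def2-SVP. Partner A has given up 0.25 e of charge at the transition state, and partner B has taken up 0.25 e of charge at the transition state. The two carbons of the new bond begin with a charge of 0.68 e on C6 at the reactant end of the path and a charge of 0.05 e on C7. At the saddle point they hold a charge of 0.57 e on C6 at the transition state and a charge of -0.06 e on C7.

On the bonds themselves, the bond order of C7-C6 at the transition state, 0.41, is larger than that of C4-O5, 0.21. The old ring bond stands at C7-C4 with a bond order of 0.27 at the transition state, and the bond inside partner B at C6-O5 with a bond order of 1.50. In the motion across the saddle, C7-C6 makes up 55% of the stretching of the three forming and breaking bonds in the imaginary mode.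

How far has each bond come? C7-C4 has made 71% of its change in bond order at the transition state, C7-C6 has made 44% of its change in bond order, and C4-O5 has made 22% of its change in bond order. The three forming and breaking bonds have made 45% of their change in bond order on average. The blind forecast that the transition state would be central holds: the saddle point is central.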